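In `CN(C)C(=O)[CH-:1][S@+:3](C)[CH2:4][CH:5]=[CH2:7]>>CN(C)C(=O)[C@H:1]([CH2:7][CH:5]=[CH2:4])[S:3]C`, the bond C7-C1 has to be made and the bond C4-S3 has to be broken. As drawn, from left to right, this step is a [2,3]-sigmatropic rearrangement of an allylic sulfonium or ammonium ylide.

What does the reactant carry at its reacting atoms? It is one neutral molecule with two formal charges on adjacent atoms: C1 bears the negative charge and S3 the positive one. Besides S3, C1 carries one hydrogen and the carbonyl carbon of a dimethylamide group. S3 has three bonds to carbon, to C1, to a methyl group and to C4, and it is drawn with a defined configuration.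

What hangs on C4? An allyl group: C4 is a methylene carbon bonded to C5, C5 bears one hydrogen, and C7 is the methylene end, joined to C5 by the double bond. The atoms C1, S3, C4, C5 and C7 thus form an open chain of five, and the bond to be made joins its two ends.

What happens to the double bond? C7-C5 drops to a single bond, and C5-C4 rises to a double bond. The methyl group on S3 and the dimethylamide group appear unchanged in the product.

What is new in the product? C1 now bears C7 in addition to hydrogen, sulfur and the carbonyl carbon, and it is drawn with a defined configuration. S3 has lost C4, carries no formal charge, and keeps two bonds to carbon. C4 is the new methylene end of the double bond.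

On geometries from B3LYP-D3(BJ)/def2-SVP throughout: electronic energies in the gas phase, with barriers from the reactant at its lowest located minimum. From B3LYP/def2-SVP to B3LYP-D3(BJ)/def2-SVP this step's barrier goes from 8.3 kcal/mol to 7.4 kcal/mol: by -0.9 kcal/mol. Its class, 31 steps computed alike, has a median of -0.6 kcal/mol for that change, with eight of ten from -1.5 kcal/mol to +0.1 kcal/mol: this step lies inside that span. Add the class's median to a barrier at B3LYP/def2-SVP: in eight of ten or more of these steps the sum lay within 0.9 kcal/mol of the barrier at B3LYP-D3(BJ)/def2-SVP; on a next step of the class allow for as much. For this step the sum is 7.7 kcal/mol and the barrier at B3LYP-D3(BJ)/def2-SVP 7.4 kcal/mol: 0.3 kcal/mol apart, within the allowance; taken as it is, the barrier at B3LYP/def2-SVP misses that at B3LYP-D3(BJ)/def2-SVP by 0.9 kcal/mol; this step is itself among the 31 steps counted.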